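Which groups sit on or next to the reacting atoms? The step as drawn is `[CH2:8]=[S+:2][O-:3].CC[C:1]#[C:9]C(=O)OC>>CC[C:1]1=[C:9](C(=O)OC)[CH2:8][S:2][O:3]1`.

The step drawn here, read from left to right, is a 1,3-dipolar cycloaddition of a sulfine (a thiocarbonyl oxide) to an alkyne.

What does the left side hold? In the sulfine, C8 is a methylene end with two hydrogens, joined by a double bond to S2. S2 carries the formal positive charge, and O3, bonded to S2, carries the formal negative charge. In the alkyne, the triple bond runs between C1 and C9. An ethyl group sits on C1, and a methyl ester group sits on C9, with its carbonyl carbon bonded directly to C9.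

What does the right side hold? It holds one molecule, with a ring of five atoms made up of C1, C9, C8, S2 and O3, and with no formal charge on any atom.

Which bonds are new, and which are gone? C8-C9 forms, joining the methylene end to the ester-bearing carbon. O3-C1 forms, joining the oxygen to the ethyl-bearing carbon. C8-S2 drops to a single bond. C9-C1 is drawn triple on the left and double on the right. No drawn bond breaks.

By reaction energy is meant the difference between the separate, relaxed molecules of the two sides; only the level of the energy changes: the geometries are those of B3LYP-D3(BJ)/def2-SVP; all energies are electronic energies in the gas phase.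

At B3LYP-D3(BJ)/def2-SVP this step's reaction energy is -75.1 kcal/mol; at B3LYP-D3(BJ)/def2-TZVP it is -54.8 kcal/mol; the shift is +20.3 kcal/mol.

For this class (679 counted steps), shifts run from +17.7 kcal/mol to +20.7 kcal/mol in eight cases of ten, with a median of +19.0 kcal/mol; this step, one of those counted, lies inside that span.

Given a further step of the class, the reaction energy at B3LYP-D3(BJ)/def2-TZVP is estimated as the one at B3LYP-D3(BJ)/def2-SVP plus 19.0 kcal/mol, give or take 1.7 kcal/mol (how far the span above reaches from its median); that margin is on the change of level alone.

Worked on this step, -75.1 kcal/mol plus 19.0 kcal/mol makes -56.1 kcal/mol, where B3LYP-D3(BJ)/def2-TZVP gives -54.8 kcal/mol; the difference, 1.3 kcal/mol, is inside the margin.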